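The diene `Cl[C:7]([CH:8]=[CH2:3])=[CH2:9]` carries a chlorine on the internal carbon C7, which is bonded to the methylene end C9 and to C8. C8 is bonded in turn to the other methylene end, C3. The dienophile `CC(=O)/[CH:2]=[CH:6]/Cl` has an acetyl group on C2 and a chlorine on C6, and these two groups stand trans across the C2-C6 double bond. Both ends of the diene must bond to the two carbons of the dienophile, and there are two ways to pair them. In the para pairing, C3-C2 and C9-C6 form, as in `Cl[C:7]([CH:8]=[CH2:3])=[CH2:9].CC(=O)/[CH:2]=[CH:6]/Cl>>CC(=O)[C@H:2]1[CH2:3][CH:8]=[C:7](Cl)[CH2:9][C@@H:6]1Cl`. In the meta pairing, C3-C6 and C9-C2 form, as in `Cl[C:7]([CH:8]=[CH2:3])=[CH2:9].CC(=O)/[CH:2]=[CH:6]/Cl>>CC(=O)[C@H:2]1[CH2:9][C:7](Cl)=[CH:8][CH2:3][C@@H:6]1Cl`. In either pairing C8-C7 rises to a double bond, while C3-C8, C7-C9 and C2-C6 each drop to a single bond. In the para product `CC(=O)[C@H:2]1[CH2:3][CH:8]=[C:7](Cl)[CH2:9][C@@H:6]1Cl` the ring double bond C7-C8 bears its chlorine on C7, and C9 is bonded to C6, the carbon with the other chlorine. In the meta product `CC(=O)[C@H:2]1[CH2:9][C:7](Cl)=[CH:8][CH2:3][C@@H:6]1Cl` C9 is bonded to C2, the carbon with the acetyl group, and C3 is bonded to C6. Each pairing comes in an endo and an exo form, which gives the endo meta, exo para, endo para and exo meta paths. At each transition state the reacting atoms form a ring of six atoms, and the acetyl carbonyl is s-cis to the C2-C6 double bond on all four paths.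

From the structures the forecaster reasoned that the acetyl group on C2 would make C6 the electrophilic end of the dienophile. It expected the chlorine on C7 to donate through its lone pair and enlarge the orbital coefficient at C9. The best matched bond would then be C9-C6, the para pairing. The meta pairing was thought to place the partners out of register with the charge distribution. The forecaster expected that both para paths would lie below both meta paths. The forecaster thought that the acetyl carbonyl would interact with C7 and C8 on the endo paths. Endo should lie below exo in each pairing, and that gap should be smaller than the one between the pairings.

What follows is electronic energy at ωB97M-V/def2-TZVP on geometries from B3LYP-D3(BJ)/def2-SVP in the gas phase wherever nothing else is named, with each barrier counted from the separated molecules. The blind forecast that the barriers would rise in the order the endo para path, the exo para path, the endo meta path and the exo meta path stays open: the calculation does not settle it: in rising order of the barrier in electronic energy above the separated molecules at ωB97M-V/def2-TZVP//B3LYP-D3(BJ)/def2-SVP in the gas phase: the endo meta path, 17.3 kcal/mol, and the exo para path, 17.7 kcal/mol, and the endo para path, 18.0 kcal/mol, and the exo meta path, 18.2 kcal/mol, about the same. Across the four paths the barriers cover a range of 0.9 kcal/mol between the lowest and the highest value of the barrier in electronic energy above the separated molecules at ωB97M-V/def2-TZVP//B3LYP-D3(BJ)/def2-SVP in the gas phase in the series. The barrier in electronic energy above the separated molecules at ωB97M-V/def2-TZVP//B3LYP-D3(BJ)/def2-SVP in the gas phase of the endo meta path and that of the exo para path lie 0.4 kcal/mol apart, which counts as about the same. The endo meta path and the exo para path lie too close to name a winner. Two other gaps complete the set: the barrier in electronic energy above the separated molecules at ωB97M-V/def2-TZVP//B3LYP-D3(BJ)/def2-SVP in the gas phase of the endo meta path and that of the endo para path lie 0.7 kcal/mol apart, which counts as about the same, and the barrier in electronic energy above the separated molecules at ωB97M-V/def2-TZVP//B3LYP-D3(BJ)/def2-SVP in the gas phase of the endo meta path and that of the exo meta path lie 0.9 kcal/mol apart, which counts as about the same.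

Bond orders are Wiberg bond orders in the IAO basis, at B3LYP-D3(BJ)/def2-SVP. How far have the new bonds come at these saddle points? The transition state is early in all four paths. In the para pairing, C3-C2 has made 26% of its change in bond order at the transition state of the exo para path, and C9-C6 has made 44% of its change in bond order. C9-C6 is further along than C3-C2 at the transition state of the exo para path. The endo para path comes next: C3-C2 has made 26% of its change in bond order at the transition state of the endo para path, and C9-C6 has made 44% of its change in bond order. At the transition state of the endo para path, C3-C2 is less advanced than C9-C6. Turning to the meta pairing, C3-C6 has made 42% of its change in bond order at the transition state of the endo meta path, and C9-C2 has made 28% of its change in bond order. The exo meta path has its own pair of values: C3-C6 has made 40% of its change in bond order at the transition state of the exo meta path, and C9-C2 has made 30% of its change in bond order. Across the two pairings, on average the two forming bonds stand at 35% of their change in bond order at the transition state of the exo para path, and on average the two forming bonds stand at 35% of their change in bond order at the transition state of the endo meta path. The para paths show a synchronicity of 0.75 at the transition state of the exo para path and a synchronicity of 0.73 at the transition state of the endo para path. The meta paths show a synchronicity of 0.80 at the transition state of the endo meta path and a synchronicity of 0.85 at the transition state of the exo meta path.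

Now the ring products. In rising order of the reaction energy in electronic energy between the separate, relaxed molecules of the two sides at ωB97M-V/def2-TZVP//B3LYP-D3(BJ)/def2-SVP in the gas phase: the endo meta path, -49.1 kcal/mol, and the exo meta path, -49.1 kcal/mol, and the endo para path, -49.0 kcal/mol, and the exo para path, -49.0 kcal/mol, about the same. A second set of barriers stands beside the first, beginning with a 10.4 kcal/mol barrier in electronic energy above the separated molecules at B3LYP-D3(BJ)/def2-SVP in the gas phase on the endo meta path. Next comes an 11.0 kcal/mol barrier in electronic energy above the separated molecules at B3LYP-D3(BJ)/def2-SVP in the gas phase on the exo para path. The remaining two are an 11.4 kcal/mol barrier in electronic energy above the separated molecules at B3LYP-D3(BJ)/def2-SVP in the gas phase on the endo para path and an 11.9 kcal/mol barrier in electronic energy above the separated molecules at B3LYP-D3(BJ)/def2-SVP in the gas phase on the exo meta path.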